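Let us put the step on the board: `CO[C:4]([O:9][C@@H:6](Oc1ccccc1)[CH:7]=[CH2:2])=[CH2:3]>>CO[C:4](=[O:9])[CH2:3][CH2:2]/[CH:7]=[CH:6]/Oc1ccccc1`. C6 carries a phenoxy group and O9, and next to it stands C7, joined by a double bond to the methylene end C2. C4 carries a methoxy group and O9, and its double bond runs to the other methylene end, C3. Reading across the arrow, C3-C2 forms and O9-C6 breaks. C4-O9 rises to a double bond, C6-C7 rises to a double bond, C3-C4 drops to a single bond, and C7-C2 drops to a single bond. The step drawn here, read from left to right, is a Claisen-type [3,3]-sigmatropic rearrangement of an allyl vinyl or allyl aryl ether, sulfide or amine.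

We take the saddle point and the minima on both sides as optimised at B3LYP-D3(BJ)/def2-SVP in gas phase; at the saddle point the reacting atoms form a ring of six atoms, a chair. How high is the barrier at that level, what is the reaction energy, and how far do these numbers differ at other levels on those structures? Unless something else is named, barriers are counted from the reactant at its lowest located minimum and given in electronic energy, in the gas phase, at B3LYP-D3(BJ)/def2-SVP. The calculation finds a barrier that comes to 17.6 kcal/mol in electronic energy above the reactant at its lowest located minimum at B3LYP-D3(BJ)/def2-SVP in the gas phase. Alongside it, for the whole step, stands a -34.7 kcal/mol reaction energy in electronic energy between the reactant and the product, each at its lowest located minimum at B3LYP-D3(BJ)/def2-SVP in the gas phase.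

Now we keep those structures and compute single points, starting with ωB97X-D/def2-SVP. Here the step has a barrier that comes to 24.2 kcal/mol in electronic energy above the reactant at its lowest located minimum at ωB97X-D/def2-SVP//B3LYP-D3(BJ)/def2-SVP in the gas phase. With B3LYP-D3(BJ)/def2-SVP as the reference, ωB97X-D/def2-SVP//B3LYP-D3(BJ)/def2-SVP gives a barrier, counted from the reactant at its lowest located minimum, that is 6.6 kcal/mol higher, in electronic energy in the gas phase. This single point also yields a -35.9 kcal/mol reaction energy in electronic energy between the reactant and the product, each at its lowest located minimum at ωB97X-D/def2-SVP//B3LYP-D3(BJ)/def2-SVP in the gas phase.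

Next we swap the basis set and take ωB97X-D/def2-TZVP. The single point there comes out with a barrier that comes to 23.3 kcal/mol in electronic energy above the reactant at its lowest located minimum at ωB97X-D/def2-TZVP//B3LYP-D3(BJ)/def2-SVP in the gas phase. With B3LYP-D3(BJ)/def2-SVP as the reference, ωB97X-D/def2-TZVP//B3LYP-D3(BJ)/def2-SVP gives a barrier, counted from the reactant at its lowest located minimum, that is 5.7 kcal/mol higher, in electronic energy in the gas phase. The same single point delivers a -35.2 kcal/mol reaction energy in electronic energy between the reactant and the product, each at its lowest located minimum at ωB97X-D/def2-TZVP//B3LYP-D3(BJ)/def2-SVP in the gas phase.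

One more basis set comes to the board. Its single point carries a barrier that comes to 22.7 kcal/mol in electronic energy above the reactant at its lowest located minimum at ωB97X-D/6-311+G(d,p)//B3LYP-D3(BJ)/def2-SVP in the gas phase. With B3LYP-D3(BJ)/def2-SVP as the reference, ωB97X-D/6-311+G(d,p)//B3LYP-D3(BJ)/def2-SVP gives a barrier, counted from the reactant at its lowest located minimum, that is 5.1 kcal/mol higher, in electronic energy in the gas phase. Last comes a -35.8 kcal/mol reaction energy in electronic energy between the reactant and the product, each at its lowest located minimum at ωB97X-D/6-311+G(d,p)//B3LYP-D3(BJ)/def2-SVP in the gas phase.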